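The 3-fluorophenyl member is `[BH3-:9][NH3+:4].C[C:5](C)=[N:2]c1cccc(F)c1>>[BH2:9][NH2:4].C[CH:5](C)[NH:2]c1cccc(F)c1`, and the 4-cyanophenyl member is `[BH3-:9][NH3+:4].C[C:5](C)=[N:2]c1ccc(C#N)cc1>>[BH2:9][NH2:4].C[CH:5](C)[NH:2]c1ccc(C#N)cc1`.

The two reactions shown share their class: either one, taken from left to right as drawn, is a transfer of two hydrogens from an amine borane to an imine.

The single change between the two is the aryl group on N2: a 3-fluorophenyl ring in the 3-fluorophenyl member, a 4-cyanophenyl ring in the 4-cyanophenyl member. On the left-hand side of each stands the same amine borane, with three hydrogens on B9 and three on N4, a formal negative charge on B9 and a formal positive charge on N4. Beside it stands the imine, whose C5 carries two methyl groups and a double bond to N2. On the right-hand side stand two molecules: the boron-nitrogen partner, with two hydrogens on B9, two on N4 and no formal charges, and the secondary amine, with N2 joined to C5, the aryl ring and H4. Two bonds are new on the right-hand side: H4-N2 and H9-C5. Two are gone: H4-N4 and B9-H9. C5-N2 drops to a single bond. The aryl ring is bonded straight to N2, an atom whose bonds change, on both sides of each reaction. Its substituent stands further off: the fluorine meta to the ring carbon bonded to N2, the cyano group para to it.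

Right-hand side less left-hand side, taken between the separate, relaxed molecules of the two sides: that is either member's reaction energy; what is compared throughout is the electronic reaction energy at B3LYP-D3(BJ)/def2-SVP; the structures of reactants and products were optimised once, in the gas phase, and both media use them; lower means further towards the negative; at 1.0 kcal/mol or less apart, two reaction energies are too close to call.

Taken in the gas phase, the reaction energy is -29.6 kcal/mol in the 3-fluorophenyl member's case and -30.5 kcal/mol in the 4-cyanophenyl member's: a difference of 0.9 kcal/mol, too close to call.

The 3-fluorophenyl member has a reaction energy of -23.6 kcal/mol in a conductor-like polarizable continuum model of toluene, the 4-cyanophenyl member one of -24.9 kcal/mol: the 4-cyanophenyl member is lower in reaction energy by 1.3 kcal/mol.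

Subtracting the 3-fluorophenyl member's reaction energy from the 4-cyanophenyl member's gives the energy of a formal exchange: the 4-cyanophenyl member's reaction forwards, the 3-fluorophenyl member's backwards.

From the gas phase to the conductor-like model of toluene, +6.0 kcal/mol is the shift of the 3-fluorophenyl member's reaction energy and +5.6 kcal/mol that of the 4-cyanophenyl member's; the difference between the two changes by 0.4 kcal/mol, from -0.9 kcal/mol to -1.3 kcal/mol.

For 151 counted pairs from 125 reactions of the class, the median shift of a reaction energy is 6.0 kcal/mol in size, the median change of a difference 0.3 kcal/mol; eight in ten differences change by 0.6 kcal/mol or less; ranking is possible in the gas phase for 95 pairs: in the conductor-like model of toluene the ranking comes out the same in 93, opposite in none, too close to call in 2; the pairs counted for the class include this pair.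

For one more pair from the class, the difference in the gas phase serves as the estimate in the conductor-like model of toluene, to within 0.6 kcal/mol eight times out of ten; of the 95 ranked pairs the ranking survives in 93; single reaction energies are shifted at least twice as much, 6.0 kcal/mol against 0.3 kcal/mol in the median; whether the continuum model is right in itself, these counts do not say.

This pair's own difference changes by 0.4 kcal/mol between the two settings, within the rule's 0.6 kcal/mol; in the gas phase no lower member can be named, while in the conductor-like model of toluene the 4-cyanophenyl member lies lower.

How often such an estimate holds was counted on some computed cases of the class; for further cases it may hold less often.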